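When someone quotes "the barrier" for this alkyne and this borane, which number do they mean?

Let us begin with the drawing: `C[Si](C)(C)[C:9]#[CH:5].C1CO[BH:8]O1>>C[Si](C)(C)/[CH:9]=[CH:5]/[B:8]1OCCO1`. On the left, C9 carries the trimethylsilyl group and is triply bonded to C5, which carries one hydrogen. The second molecule is a five-membered ring of two oxygens, two carbons and one boron. B8 stands between the two ring oxygens and carries H8. Reading across the arrow, C5-B8 forms, C9-H8 forms, B8-H8 breaks and C5-C9 drops to a double bond. The step drawn here, read from left to right, is a hydroboration of an alkyne by a free monomeric borane, boron and hydrogen adding to one side over four centres.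

That gives us three questions. How high is the saddle point of this step? What happens to that height when the kind of energy changes? And what happens when the level of theory or the medium changes?

We need one convention to start from: energies are given in electronic energy at ωB97M-V/def2-TZVP//B3LYP-D3(BJ)/def2-SVP in the gas phase and a barrier is counted from the separated molecules, unless something else is named. On that footing, the calculation gives a 35.3 kcal/mol barrier in electronic energy above the separated molecules at ωB97M-V/def2-TZVP//B3LYP-D3(BJ)/def2-SVP in the gas phase.

Zero-point energy comes in next, with a 34.9 kcal/mol barrier in electronic energy with zero-point energy above the separated molecules at ωB97M-V/def2-TZVP//B3LYP-D3(BJ)/def2-SVP in the gas phase as the result. Enthalpy is the following kind, and here the step has a 34.5 kcal/mol barrier in enthalpy above the separated molecules at ωB97M-V/def2-TZVP//B3LYP-D3(BJ)/def2-SVP in the gas phase. The harmonic free energy brings a 46.2 kcal/mol barrier in free energy (harmonic, 1 atm) above the separated molecules at ωB97M-V/def2-TZVP//B3LYP-D3(BJ)/def2-SVP in the gas phase. Treating the low modes after Grimme gives a 47.0 kcal/mol barrier in free energy (low modes after Grimme, 1 atm) above the separated molecules at ωB97M-V/def2-TZVP//B3LYP-D3(BJ)/def2-SVP in the gas phase.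

One choice remains, the standard state. The standard state of a dissolved species is a fixed reference concentration of that species, in place of a fixed reference pressure. With that choice, the harmonic free energy gives a 44.3 kcal/mol barrier in free energy (harmonic, 1 M) above the separated molecules at ωB97M-V/def2-TZVP//B3LYP-D3(BJ)/def2-SVP in the gas phase. With the low modes after Grimme, the same choice brings a 45.1 kcal/mol barrier in free energy (low modes after Grimme, 1 M) above the separated molecules at ωB97M-V/def2-TZVP//B3LYP-D3(BJ)/def2-SVP in the gas phase.

And the level of theory? Keeping the structures of the saddle point and of the minima on both sides as B3LYP-D3(BJ)/def2-SVP gave them, the barrier in electronic energy above the separated molecules in the gas phase is 32.9 kcal/mol at B3LYP-D3(BJ)/def2-SVP, 41.1 kcal/mol at B3LYP/6-31G(d), 35.5 kcal/mol at B3LYP-D3(BJ)/6-31G(d), 37.8 kcal/mol at B3LYP-D3(BJ)/def2-TZVP and 35.3 kcal/mol at ωB97M-V/def2-TZVP. Against the level of the geometries themselves, from B3LYP-D3(BJ)/def2-SVP to B3LYP/6-31G(d)//B3LYP-D3(BJ)/def2-SVP the barrier, counted from the separated molecules, rises by 8.2 kcal/mol; both barriers are in electronic energy in the gas phase. Next in line, from B3LYP-D3(BJ)/def2-SVP to B3LYP-D3(BJ)/6-31G(d)//B3LYP-D3(BJ)/def2-SVP the barrier, counted from the separated molecules, rises by 2.6 kcal/mol; both barriers are in electronic energy in the gas phase. Then, from B3LYP-D3(BJ)/def2-SVP to B3LYP-D3(BJ)/def2-TZVP//B3LYP-D3(BJ)/def2-SVP the barrier, counted from the separated molecules, rises by 4.9 kcal/mol; both barriers are in electronic energy in the gas phase.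

What about a continuum around the molecules? With the first model, the barrier, counted from the separated molecules, moves by 1.0 kcal/mol on the way from the gas phase into a conductor-like polarizable continuum model of acetonitrile, at B3LYP-D3(BJ)/def2-SVP, in electronic energy: the two values count as about the same. In the companion model, the barrier, counted from the separated molecules, moves by 0.8 kcal/mol on the way from the gas phase into the SMD (solvation model based on density) continuum model of acetonitrile, at B3LYP-D3(BJ)/def2-SVP, in electronic energy: the two values count as about the same. Turning to the other solvent, the barrier, counted from the separated molecules, moves by 0.6 kcal/mol on the way from the gas phase into a conductor-like polarizable continuum model of toluene, at B3LYP-D3(BJ)/def2-SVP, in electronic energy: the two values count as about the same. In its companion model, the barrier, counted from the separated molecules, moves by 0.9 kcal/mol on the way from the gas phase into the SMD (solvation model based on density) continuum model of toluene, at B3LYP-D3(BJ)/def2-SVP, in electronic energy: the two values count as about the same.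

Where does the step lead? The path shows a reaction energy of -37.1 kcal/mol in electronic energy between the minima at the two ends of the path at B3LYP-D3(BJ)/def2-SVP in the gas phase. It ends with a reaction energy of -35.4 kcal/mol in electronic energy between the minima at the two ends of the path at ωB97M-V/def2-TZVP//B3LYP-D3(BJ)/def2-SVP in the gas phase.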